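What happens to the atoms in `CNC(=O)[C:2](/[CH:4]=[CH:7]\[CH:1]=[CH2:3])=[O:9]>>CNC(=O)[C:2]1=[CH:4][CH:7]=[CH:1][CH2:3][O:9]1`, and what barrier does the calculation give for it?

Start with the groups on the chain as drawn. C2 is a ketone carbon: it carries O9 as its carbonyl oxygen, and beside that it bears C4 and the methylamide group, joined through the amide's own carbonyl carbon. So two carbonyl groups stand next to each other, and only the one with O9 belongs to the reacting chain. C4, C7 and C1 each bear one hydrogen and no other group. C3 is a bare methylene end. The chain runs O9, C2, C4, C7, C1, C3, with three double bonds separated by two single bonds, and C2 and C1 stand cis across the double bond between C4 and C7. That places the two ends of the chain, O9 and C3, on the same side.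

As drawn, from left to right, this step is a 6 pi electrocyclic ring closure.

Now follow the bonds along the chain. C3-O9 forms, and this new bond closes the ring. C3-C1 drops to a single bond, and C1-C7 rises to a double bond. C7-C4 drops to a single bond, and C4-C2 rises to a double bond. C2-O9 drops to a single bond, so the carbonyl group at C2 is lost. The product holds a six-membered ring with one oxygen and five carbons, in which O9 links C2 to the methylene carbon C3. C2 is now a ring alkene carbon, and it still bears the methylamide group, whose own bonds stay as drawn.

On geometries from B3LYP-D3(BJ)/def2-SVP throughout: electronic energies in the gas phase, with barriers from the reactant at its lowest located minimum. At B3LYP-D3(BJ)/def2-SVP this step's barrier is 21.2 kcal/mol, at B3LYP-D3(BJ)/def2-TZVP 21.4 kcal/mol: a move by +0.2 kcal/mol. Over 171 steps of the class, computed alike, that change has a median of +0.6 kcal/mol; its middle eight tenths run from +0.1 kcal/mol to +1.0 kcal/mol: this step lies inside that span. What to allow for on a next step of this class computed alike: 0.5 kcal/mol around the barrier at B3LYP-D3(BJ)/def2-SVP with the class's median added, as in eight of ten or more of these steps. This step's own sum, 21.8 kcal/mol, misses its barrier at B3LYP-D3(BJ)/def2-TZVP by 0.4 kcal/mol: within the allowance.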